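The bonds that have to be made and broken are read from the labelled reaction `CC(C)(N)[N:2]=[C:9]=O.C=[CH2:3]>>C=[CH:3][C:9](=O)[NH:2]C(C)(C)N`. Sorted by what happens to the bonds, this step stands with steps that start from two molecules, from a public data set, recomputed at one level, in which likewise a carbon-carbon bond forms, a hydrogen-nitrogen bond forms, a carbon-hydrogen bond breaks and a carbon-nitrogen double bond becomes a single bond. In the steps of one class the same bonds change and the same ones share an atom; the members have at most 10 non-hydrogen atoms. Two bonds form, C9-C3 and N2-H3, and one breaks, C3-H3. N2-C9 drops to a single bond. One reactant, `CC(C)(N)[N:2]=[C:9]=O`, is an isocyanate. N2 carries a double bond to C9, and C9 is also doubly bonded to an oxygen atom. The one substituent of this unit stands on N2: a carbon atom that bears two methyl groups and an amino group. The other reactant, `C=[CH2:3]`, is ethene, with C3 as one of its two carbons, a methylene end as the other, and H3 as one of the two hydrogens on C3. Neither reactant has a formal charge. At the saddle point the reacting atoms N2, C9, C3 and H3 form a ring of four atoms. The product `C=[CH:3][C:9](=O)[NH:2]C(C)(C)N` is a secondary amide: C9 is now a carbonyl carbon bearing a vinyl group through C3, and N2 bears the former H3 and the carbon with the methyl and amino groups. B3LYP-D3(BJ)/def2-SVP, gas phase, for energies, geometries and harmonic frequencies alike; in this class two molecules meet at the saddle point, and both barriers count from the separated molecules. The zero-point energy is the vibrational energy left at absolute zero; the saddle point's share less the starting point's is added to the electronic barrier. This step's barrier is 57.4 kcal/mol in electronic energy and 55.9 kcal/mol with zero-point energy: a correction of -1.5 kcal/mol. 75 steps of the class are counted: their median correction is -1.8 kcal/mol, and four of five run from -2.5 kcal/mol to -0.5 kcal/mol; this step's correction lies inside that range. To estimate a further step of this class, take 1.8 kcal/mol off its electronic barrier and expect to be within 1.3 kcal/mol, as for at least four in five counted steps. What the median correction gives here, 55.6 kcal/mol, misses the computed 55.9 kcal/mol by 0.3 kcal/mol: inside the margin.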